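Let us read the board from the left: `CC(C)(c1ccc(Cl)cc1)[C:4]#[CH:8].C[B:9](Cl)[Cl:5]>>CC(C)(c1ccc(Cl)cc1)/[C:4](=[CH:8]/[Cl:5])[B:9](C)Cl`. C4 is the inner carbon of the triple bond, and it carries a quaternary carbon with two methyl groups and a para-chlorophenyl ring. C8 is the terminal carbon and carries one hydrogen. On the other molecule, B9 carries a methyl group and two chlorines, and one of these chlorines is Cl5. As drawn, C4-B9 forms, C8-Cl5 forms and B9-Cl5 breaks. As drawn, from left to right, this step is a haloboration of an alkyne, boron and the halogen adding to one side over four centres.

One saddle point stands between these two sides, and we want to put a height on it. How high is it? And when one of us says "the barrier", which number is meant? We keep the saddle point fixed throughout and change only what we count. Before any number, we fix our convention: energies are given in electronic energy at ωB97M-V/def2-TZVP//B3LYP-D3(BJ)/def2-SVP in the gas phase and a barrier is counted from the separated molecules, unless something else is named. Our starting figure for this step is a barrier that comes to 18.9 kcal/mol in electronic energy above the separated molecules at ωB97M-V/def2-TZVP//B3LYP-D3(BJ)/def2-SVP in the gas phase.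

Now we walk through the kinds of energy, one at a time. Zero-point energy comes next, and with it the step has a barrier that comes to 20.0 kcal/mol in electronic energy with zero-point energy above the separated molecules at ωB97M-V/def2-TZVP//B3LYP-D3(BJ)/def2-SVP in the gas phase. Going from electronic energy to electronic energy with zero-point energy at B3LYP-D3(BJ)/def2-SVP in the gas phase raises the barrier, counted from the separated molecules, by 1.1 kcal/mol. Enthalpy is the next stop, where we write down a barrier that comes to 19.3 kcal/mol in enthalpy above the separated molecules at ωB97M-V/def2-TZVP//B3LYP-D3(BJ)/def2-SVP in the gas phase. Going from electronic energy to enthalpy at B3LYP-D3(BJ)/def2-SVP in the gas phase moves the barrier, counted from the separated molecules, by 0.4 kcal/mol: the two values count as about the same. Free energy follows on the board, and here the step shows a barrier that comes to 34.6 kcal/mol in free energy (harmonic, 1 atm) above the separated molecules at ωB97M-V/def2-TZVP//B3LYP-D3(BJ)/def2-SVP in the gas phase. Going from electronic energy to free energy (harmonic, 1 atm) at B3LYP-D3(BJ)/def2-SVP in the gas phase raises the barrier, counted from the separated molecules, by 15.7 kcal/mol. Now comes the treatment of the low modes, with a barrier that comes to 34.9 kcal/mol in free energy (low modes after Grimme, 1 atm) above the separated molecules at ωB97M-V/def2-TZVP//B3LYP-D3(BJ)/def2-SVP in the gas phase. Going from electronic energy to free energy (low modes after Grimme, 1 atm) at B3LYP-D3(BJ)/def2-SVP in the gas phase raises the barrier, counted from the separated molecules, by 16.0 kcal/mol.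

One choice remains on the board. The standard state is the fixed concentration of each dissolved species to which a free energy is referred. Written that way, the step has a barrier that comes to 32.7 kcal/mol in free energy (harmonic, 1 M) above the separated molecules at ωB97M-V/def2-TZVP//B3LYP-D3(BJ)/def2-SVP in the gas phase. Going from electronic energy to free energy (harmonic, 1 M) at B3LYP-D3(BJ)/def2-SVP in the gas phase raises the barrier, counted from the separated molecules, by 13.8 kcal/mol. The low-mode version of the same choice gives a barrier that comes to 33.0 kcal/mol in free energy (low modes after Grimme, 1 M) above the separated molecules at ωB97M-V/def2-TZVP//B3LYP-D3(BJ)/def2-SVP in the gas phase. Going from electronic energy to free energy (low modes after Grimme, 1 M) at B3LYP-D3(BJ)/def2-SVP in the gas phase raises the barrier, counted from the separated molecules, by 14.1 kcal/mol.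

Where does the step lead? The path shows a reaction energy that comes to -9.2 kcal/mol in electronic energy between the minima at the two ends of the path at B3LYP-D3(BJ)/def2-SVP in the gas phase. The path also shows a reaction energy that comes to -7.4 kcal/mol in electronic energy between the minima at the two ends of the path at ωB97M-V/def2-TZVP//B3LYP-D3(BJ)/def2-SVP in the gas phase.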